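`C=CC[N+:5](=[CH2:2])[O-:8].C1[CH:7]=[CH:9]1`

An allyl group sits on N5 of the nitrone `C=CC[N+:5](=[CH2:2])[O-:8]`, and N5 also carries the two other reacting atoms of that molecule: the methylene end C2, joined to it by a double bond, and the oxygen O8, joined to it by a single bond. C2 bears two hydrogens, and O8 is terminal. The formal charges are drawn as plus on N5 and minus on O8. The partner `C1[CH:7]=[CH:9]1` is cyclopropene, a three-membered ring in which C7 and C9 are joined by the double bond and each bears one hydrogen. The third ring atom is an unlabelled methylene carbon bonded to both, and C7 and C9 carry no substituent beyond that ring. The step as drawn is `C=CC[N+:5](=[CH2:2])[O-:8].C1[CH:7]=[CH:9]1>>C=CC[N:5]1[CH2:2][C@@H:7]2C[C@@H:9]2[O:8]1`. As drawn, from left to right, this step is a 1,3-dipolar cycloaddition of a nitrone to an alkene. Two bonds form between the partners: C2-C7 joins the methylene end of the nitrone to one alkene carbon, and O8-C9 joins the oxygen to the other. C2-N5 drops to a single bond, and C7-C9 drops to a single bond as well. N5-O8 is drawn as a single bond on both sides of the arrow. New in the product is a five-membered ring of N5, C2, C7, C9 and O8, which shares C7-C9 with the three-membered ring. C7 now bears C2 and C9 now bears O8, each with its hydrogen, and both are drawn as stereocentres. N5 is neutral and carries the allyl group, whose double bond stands as in the reactant. The geometries come from B3LYP-D3(BJ)/def2-SVP; the barriers, electronic energies in the gas phase, count from the complex of the two partners. The transition state computed for this step is the endo one; the exo one lies lower in energy. From the separated molecules this step's barrier at B3LYP-D3(BJ)/def2-SVP reads 1.8 kcal/mol; they first bind to a complex 5.4 kcal/mol below them, and from that complex the barriers here are counted. The depth of the complex is no sharp number here: in a double-zeta basis close partners borrow each other's basis functions, and that lowers both the complex and the transition state by a few kcal/mol against the separated molecules. The barrier of this step: 7.2 kcal/mol at B3LYP-D3(BJ)/def2-SVP; 9.1 kcal/mol at B3LYP-D3(BJ)/def2-TZVP; the move, +1.9 kcal/mol. Eight of ten of the 386 steps of its class computed alike show a move between +1.7 kcal/mol and +3.1 kcal/mol, with a median of +2.5 kcal/mol: this step lies inside that span. For a next step of this class computed alike: add the class's median to the barrier at B3LYP-D3(BJ)/def2-SVP and allow for 0.8 kcal/mol: in eight of ten or more of these steps the sum lay that near the barrier at B3LYP-D3(BJ)/def2-TZVP. On this step itself 7.2 kcal/mol with the median added gives 9.7 kcal/mol, 0.6 kcal/mol from the 9.1 kcal/mol at B3LYP-D3(BJ)/def2-TZVP: within that allowance; taken as it is, the barrier at B3LYP-D3(BJ)/def2-SVP misses that at B3LYP-D3(BJ)/def2-TZVP by 1.9 kcal/mol; this step is one of the 386 steps counted.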